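`Fc1ccccc1[C:10]([CH:1]=[C:3]=[O:8])=[O:5].C[C:2](C(F)(F)F)=[O:4]`

Let us begin with what you can read off the drawing. C10 carries a fluorinated aryl ring and the carbonyl oxygen O5. C1 stands next to it and joins C10 to the ketene carbon C3, which carries O8. On the other partner, C2 carries a methyl group, a trifluoromethyl group and the carbonyl oxygen O4. Here is the step as drawn: `Fc1ccccc1[C:10]([CH:1]=[C:3]=[O:8])=[O:5].C[C:2](C(F)(F)F)=[O:4]>>C[C@@:2]1(C(F)(F)F)[O:5][C:10](c2ccccc2F)=[CH:1][C:3](=[O:8])[O:4]1`.

As drawn, from left to right, this step is a [4+2] cycloaddition of an alpha-oxoketene with a carbonyl compound to a 1,3-dioxin-4-one.

Which bonds must form? Two of them, O5-C2 and C3-O4. In the drawing, C2-O4, C1-C3 and C10-O5 each drop to a single bond and C10-C1 rises to a double bond. The product as drawn has a six-membered ring.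

What would you expect from these structures alone? The forecaster reasoned that C3 would be the most electrophilic site of the ketene. It reasoned that O4 would hand a lone pair to C3 while the ring was still open. The forecaster expected C3-O4 to lead, and it expected O5 to swing onto C2 only afterwards. The forecaster argued that in-plane lone pairs would make the process asynchronous, and it concluded that the path should run in two stages. The forecaster reasoned that the alpha-oxoketene should be reactive, and it assumed that the trifluoromethyl group would activate the ketone. The forecaster guessed a figure for the barrier from these points. The forecaster pictured the transition state as central.

Now you can turn to the calculation. In what follows, energies are given in electronic energy at B3LYP-D3(BJ)/def2-SVP in the gas phase, unless something else is named, and a barrier is counted from the complex of the two partners. Also keep in mind that the bond orders are of Wiberg's kind, in the IAO basis and the charges are IAO charges.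

Look at O5-C2 and C3-O4. 1% into the stretch of the path in which the bonds change, the electronic energy at B3LYP-D3(BJ)/def2-SVP in the gas phase stands at 3.1 kcal/mol above the complex of the two partners; O5-C2 is 2.32 Å long (bond order 0.08), C3-O4 is 2.48 Å long (0.05).

Where does the transition state lie? The transition state comes at 46% of the stretch of the path in which the bonds change. The blind forecast that the transition state would be central does not hold: judged by how far the bond changes have come, the transition state is early.

Do the two new bonds change together or one after the other? The forecast that C3-O4 would change before O5-C2 along the path does not hold: along the path O5-C2 and C3-O4 change together. Bond by bond, O5-C2 is half changed at 65% of the stretch of the path in which the bonds change, and C3-O4 is half changed at 66% of that stretch.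

How many stages does the path have? The blind forecast that the path would run in two stages does not hold: the path runs in one stage.

Now go to the same two bonds, O5-C2 and C3-O4, at the transition state. 46% into the stretch of the path in which the bonds change, the electronic energy at B3LYP-D3(BJ)/def2-SVP in the gas phase stands at 5.9 kcal/mol above the complex of the two partners; O5-C2 is 2.03 Å long (bond order 0.25), C3-O4 is 2.04 Å long (0.23). The point at 46% of that stretch is not the path's end: its energy stands 29.2 kcal/mol above the minimum at the product end of the path. The calculation gives a -23.3 kcal/mol reaction energy in electronic energy between the minima at the two ends of the path at B3LYP-D3(BJ)/def2-SVP in the gas phase.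

How high is the barrier, then? The calculation finds a barrier in electronic energy above the complex of the two partners at B3LYP-D3(BJ)/def2-SVP in the gas phase that comes to 5.9 kcal/mol. Beside it stands a barrier in electronic energy above the complex of the two partners at ωB97M-V/def2-TZVP//B3LYP-D3(BJ)/def2-SVP in the gas phase that comes to 9.8 kcal/mol. As for the height, the blind forecast of 14.0 kcal/mol for the barrier in electronic energy above the complex of the two partners at B3LYP-D3(BJ)/def2-SVP in the gas phase lies 8.1 kcal/mol over the calculated value.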